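Both reactions share the partner `[H]/[N:9]=[N:1]/N=C`, whose nitrogen-nitrogen double bond N1-N9 takes up two hydrogen atoms. The other partner is an alcohol: `C[CH2:6][OH:3]` in the methyl member, `[OH:3][CH3:6]` in the hydrogen member. The full change for the methyl member is `[H]/[N:9]=[N:1]/N=C.C[CH2:6][OH:3]>>C[CH:6]=[O:3].C=N[NH:1][NH2:9]`.

The varied group sits on C6. That carbon gives up H6 and is bonded to O3, the atom that gives up H3. In the drawn structures C6-H6 breaks and H6-N1 forms, O3-H3 breaks and H3-N9 forms, N1-N9 drops to a single bond, and C6-O3 rises to a double bond. The six reacting atoms make up a ring at the transition state.

What does a methyl group on C6 do to the height of the barrier? For the energies, the level is ωB97M-V/def2-TZVP//B3LYP-D3(BJ)/def2-SVP in the gas phase and the energies are given in electronic energy, unless something else is named; a barrier is counted from the complex of the two partners. The calculation finds that going from the hydrogen member to the methyl member lowers the barrier in electronic energy above the complex of the two partners at ωB97M-V/def2-TZVP//B3LYP-D3(BJ)/def2-SVP in the gas phase by 2.5 kcal/mol, from 45.4 kcal/mol to 42.9 kcal/mol.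

How do the two hydrogen transfers stand at each saddle point? Here bond orders are Wiberg bond orders in the IAO basis and charges are IAO charges, at B3LYP-D3(BJ)/def2-SVP. The group stands on C6. The bond to ask about next is C6-H6, set against its counterpart on oxygen. The calculation finds that at the transition state of the methyl member, C6-H6 is less advanced than O3-H3, and at the transition state of the methyl member, C6-H6 and H6-N1 are about equally far along. On the oxygen side, at the transition state of the methyl member, O3-H3 and H3-N9 are about equally far along.

Turning to the hydrogen member, at the transition state of the hydrogen member, O3-H3 is further along than C6-H6, and at the transition state of the hydrogen member, C6-H6 and H6-N1 are about equally far along. Likewise, O3-H3 and H3-N9 are about equally far along at the transition state of the hydrogen member.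

How do these quantities look with the two members side by side? According to the calculation, the two members are about the same in the share of its change in bond order that H6-N1 has made, the share of its change in bond order that H3-N9 has made, the share of its change in bond order that C6-H6 has made, the share of its change in bond order that O3-H3 has made, the charge on H6, the charge on O3, the charge on H3, the charge on N9 and the charge on N1, all at the transition state. As for the place along the path, the transition state is central in both members.

What about the charge on the carbon that carries the group? The calculation finds that the charge on C6 at the transition state of the hydrogen member, -0.08 e, is more negative than that at the transition state of the methyl member, 0.07 e.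

Where does each step end? The calculation finds that the reaction energy in electronic energy between the minima at the two ends of the path at ωB97M-V/def2-TZVP//B3LYP-D3(BJ)/def2-SVP in the gas phase for the hydrogen member, 3.4 kcal/mol, is higher than that for the methyl member, -4.1 kcal/mol.

What do the barriers look like at the level of the geometries? The calculation gives a barrier for the hydrogen member of 35.4 kcal/mol in electronic energy above the complex of the two partners at B3LYP-D3(BJ)/def2-SVP in the gas phase. For the other alcohol it gives a barrier for the methyl member of 32.9 kcal/mol in electronic energy above the complex of the two partners at B3LYP-D3(BJ)/def2-SVP in the gas phase.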